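`C[CH:6]1[C:2](=O)[NH:1][CH:4]1N`

Question: what does exchanging the group on C4 of a four-membered lactam, amino for methyl, do to the barrier of its cleavage and to the transition state?

Read the structures as drawn. The amino member is `C[CH:6]1[C:2](=O)[NH:1][CH:4]1N` and the methyl member is `C[CH:6]1[C:2](=O)[NH:1][CH:4]1C`. Each is a ring of four atoms, N1, C2, C6 and C4, with a carbonyl oxygen on C2 and a methyl group on C6. The cleavage of the amino member is `C[CH:6]1[C:2](=O)[NH:1][CH:4]1N>>[H]/[N:1]=[CH:4]/N.C[CH:6]=[C:2]=O`. C4-C6 breaks and N1-C2 breaks, which gives an imine and a ketene. The varied group stands on C4, an atom that gives up a ring bond and becomes the imine carbon.

The forecaster reasoned that positive character would develop at C4 as the ring opens. It reasoned that an amino group should stabilise this charge as a pi donor, and that it should also stabilise the imine product. A methyl group was thought to offer no comparable help. The forecaster expected some stabilisation of the amino reactant as a counterweight, but it judged that the effects at the transition state and in the product would outweigh it. The amino member would then have the lower barrier.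

A word on conventions: unless something else is named, an energy here is an electronic energy at ωB97M-V/def2-TZVP on geometries from B3LYP-D3(BJ)/def2-SVP in the gas phase, and a barrier is counted from the minimum at the reactant end of the path. On which member: the blind forecast that the amino member would have the lower barrier holds: the barrier in electronic energy above the minimum at the reactant end of the path at ωB97M-V/def2-TZVP//B3LYP-D3(BJ)/def2-SVP in the gas phase for the methyl member, 72.3 kcal/mol, is higher than that for the amino member, 52.8 kcal/mol. The blind forecast of 5.0 kcal/mol for the gap by which the amino member would lie below the other, both barriers taken in electronic energy above the minimum at the reactant end of the path at ωB97M-V/def2-TZVP//B3LYP-D3(BJ)/def2-SVP in the gas phase, came out 14.5 kcal/mol too small. From one member to the other, the barrier in electronic energy above the minimum at the reactant end of the path at ωB97M-V/def2-TZVP//B3LYP-D3(BJ)/def2-SVP in the gas phase of the amino member lies 19.5 kcal/mol below that of the methyl member.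

Now the transition states; bond orders are Wiberg bond orders in the IAO basis, at B3LYP-D3(BJ)/def2-SVP. The bond at the varied carbon is C4-C6. In the calculation, the share of its change in bond order that C4-C6 has made at the transition state of the amino member, 82%, is larger than that at the transition state of the methyl member, 73%. The other breaking bond is N1-C2, and here the share of its change in bond order that N1-C2 has made at the transition state of the amino member, 44%, is smaller than that at the transition state of the methyl member, 53%. Within each member, at the transition state of the amino member, N1-C2 is less advanced than C4-C6, and at the transition state of the methyl member, N1-C2 is less advanced than C4-C6. Averaged over both bonds, the mean share of their change in bond order that the two breaking bonds have made at the transition state of the methyl member, 63%, and that at the transition state of the amino member, 63%, are about the same. As for how evenly the bonds change, the synchronicity at the transition state of the methyl member, 0.84, is larger than that at the transition state of the amino member, 0.70. On the position along the path, the transition state is late in both members. At the product end of the step, the reaction energy in electronic energy between the minima at the two ends of the path at ωB97M-V/def2-TZVP//B3LYP-D3(BJ)/def2-SVP in the gas phase for the amino member, 24.7 kcal/mol, is lower than that for the methyl member, 34.0 kcal/mol.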